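`C#[C:2][CH2:6][NH:3][C:4](=O)OO`

How far does the barrier of this step depend on the method of calculation, and what should I allow for on a next step of its kind?

Let us start with the drawing. The reacting carbon C6 is a methylene group that carries the ethynyl group through C2 and also carries the nitrogen N3; N3 bears one hydrogen and the carbonyl carbon C4, and C4 bears a carbonyl oxygen and a hydroperoxy group: `C#[C:2][CH2:6][NH:3][C:4](=O)OO>>[NH:3]=[CH2:6].C#[C:2][C:4](=O)OO`. In this step a carbon-carbon bond forms, a carbon-carbon bond breaks, a carbon-nitrogen bond breaks and a carbon-nitrogen single bond becomes a double bond; the steps of its class, steps that start from one molecule, taken from two public data sets and computed anew, all share this pattern of bonds between the same elements. In the steps of one class the same bonds change and the same ones share an atom; the members have at most 10 non-hydrogen atoms.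

The reactant `C#[C:2][CH2:6][NH:3][C:4](=O)OO` is an open chain with a terminal alkyne at one end and the hydroperoxy group at the other, and C2 is the inner carbon of that triple bond. The C6-C2 bond breaks and the N3-C4 bond breaks, which cuts the chain on both sides of the C6-N3 pair. The C6-N3 bond rises to a double bond. The C4-C2 bond forms. At the saddle point the reacting atoms C2, C6, N3 and C4 form a ring of four atoms. Two molecules leave the step: the imine `[CH2:6]=[NH:3]`, made of the methylene carbon C6 and N3, and `C#[C:2][C:4](=O)OO`, in which the carbonyl carbon C4 now bears the ethynyl group directly in place of the nitrogen.

Counted from the minimum at the reactant end of the path: electronic energies, gas phase, geometries from B3LYP-D3(BJ)/def2-SVP throughout. -0.9 kcal/mol: by so much this step's barrier moves from M06-2X/def2-TZVP, 98.6 kcal/mol, to ωB97M-V/def2-TZVP, 97.7 kcal/mol. In its class, 162 steps computed alike, the same change comes to -0.3 kcal/mol in the median and to between -1.4 kcal/mol and +1.0 kcal/mol in eight of ten: this step lies inside that span. From M06-2X/def2-TZVP to ωB97M-V/def2-TZVP the class hardly moves in the median, by -0.3 kcal/mol; a next step of this class computed alike is best given the allowance: 1.3 kcal/mol around its barrier at M06-2X/def2-TZVP with the median added, which held for eight of ten or more of the counted steps. If nothing is added, this step's barrier at M06-2X/def2-TZVP is 0.9 kcal/mol off the one at ωB97M-V/def2-TZVP; adding the median gives 98.3 kcal/mol and leaves 0.6 kcal/mol: within the allowance. This step belongs to the 162 steps counted.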